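Notes to self on the ring opening of `[H]/N=C/C1CC1(C)N` to `C=C(N)C/C=C\N`. What the forecaster could see: the two structures, the bonds that change, and what was asked. What stayed hidden from it: every number of the calculation.

The labelled reaction is `[H]/[N:2]=[CH:4]/[CH:3]1C[C:1]1(N)[CH3:8]>>N[C:1](C/[CH:3]=[CH:4]\[NH2:2])=[CH2:8]`. Reading it off the drawing: C1 and C3 are two corners of a three-membered ring. C1 carries an amino group and the methyl carbon C8, and C3 carries the imine carbon C4, which is doubly bonded to N2. H8 starts on C8 and ends on N2. So C8-H8 breaks, N2-H8 forms, and the ring bond C1-C3 breaks. In the drawn structures C1-C8 rises to a double bond, C4-C3 rises to a double bond, and N2-C4 drops to a single bond. The six reacting atoms N2, C4, C3, C1, C8 and H8 close a ring at the transition state.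

Now the forecast. The forecaster reasoned that every bond change has a partner inside this ring of six atoms, so that no charge or radical centre would need to develop completely. It thought that opening the small ring in the same motion would make the climb cheaper than for an open chain. The forecaster argued that the amino group on C1 would support whatever positive or radical character appears at C1 when the ring bond goes. It also held that the imine nitrogen would accept a hydrogen easily, so that the hydrogen transfer should be no bottleneck. Even with this help the forecaster expected a thermal opening of this kind to remain costly, and its barrier guess was set on that reasoning. For the geometry, the forecaster expected the ring bond to be stretched clearly beyond its normal length. It expected the new bond from N2 to H8 to be somewhat stretched compared with a finished one. With the ring bond advanced and the hydrogen midway in its view, the forecaster guessed a central transition state.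

Next, the calculation, geometry first. The ring bond starts with C1-C3 at 1.57 Å at the reactant end of the path, and the methyl hydrogen with C8-H8 at 1.10 Å. The saddle point shows lengths of 1.47 Å for N2-H8 and 1.27 Å for C8-H8 and 2.27 Å for C1-C3 at the transition state. For reference, the finished amine has N2-H8 at 1.02 Å at the product end of the path.

How far has each bond gone? A convention to fix for these notes: by bond order is meant the Wiberg bond order in the IAO basis, by charge the IAO charge, at B3LYP-D3(BJ)/def2-SVP. The calculation gives a bond order of 0.22 for C1-C3 at the transition state, next to a bond order of 0.57 for C8-H8 and a bond order of 0.33 for N2-H8. Expressed as progress, C1-C3 has covered 75% of the way to its product bond order, while C8-H8 has covered 40% of the way to its product bond order and N2-H8 has covered 36% of the way to its product bond order. On the sequence, along the path C1-C3 changes before C8-H8, and along the path C8-H8 and N2-H8 change together. The path runs in one stage. Averaged, the three forming and breaking bonds have made 50% of their change in bond order on average at the transition state.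

The charges at the ends of the opening ring bond are worth noting too. The calculation puts 0.16 e on C1 at the reactant end of the path and -0.19 e on C3. At the saddle point it gives 0.22 e on C1 at the transition state and -0.27 e on C3.

Now the energies, and the convention for them: unless something else is named, an energy here is an electronic energy at ωB97M-V/def2-TZVP on geometries from B3LYP-D3(BJ)/def2-SVP in the gas phase, and a barrier is counted from the minimum at the reactant end of the path. The calculation gives a barrier of 27.7 kcal/mol in electronic energy above the minimum at the reactant end of the path at ωB97M-V/def2-TZVP//B3LYP-D3(BJ)/def2-SVP in the gas phase. Across the whole step it gives a reaction energy of -8.8 kcal/mol in electronic energy between the minima at the two ends of the path at ωB97M-V/def2-TZVP//B3LYP-D3(BJ)/def2-SVP in the gas phase.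

Verdicts, guess by guess. On the ring bond: the blind forecast of 2.15 Å for C1-C3 at the transition state came out 0.12 Å too short, which counts as a hit. On the bond to the moving hydrogen: the forecast of 1.35 Å for N2-H8 came out 0.12 Å too short, which counts as a hit. On the look of the saddle point: the blind forecast that the transition state would be central holds: this is a central transition state. On the energy: the blind forecast of 36.0 kcal/mol for the barrier in electronic energy above the minimum at the reactant end of the path at ωB97M-V/def2-TZVP//B3LYP-D3(BJ)/def2-SVP in the gas phase came out 8.3 kcal/mol too high.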